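The forecaster could see the structures, the bond that breaks, the level and the medium, and it could see no number of the calculation. The reaction as drawn is `COC(OC)[C:3]1=[CH:8][CH:5]=[CH:2][C:7](C)(C)[S:4]1>>COC(OC)[C:3](/[CH:8]=[CH:5]\[CH:2]=[C:7](C)C)=[S:4]`.

What changes between the two sides? The left side is a six-membered ring with one sulfur atom. C7 bears two methyl groups, and C3 bears a carbon with two methoxy groups. On the right side the ring is open. S4-C7 breaks. S4-C3 rises to a double bond, C7-C2 rises to a double bond and C5-C8 rises to a double bond. C2-C5 drops to a single bond and C8-C3 drops to a single bond. The step drawn here, read from left to right, is a six-electron ring opening of a 2H-thiopyran, in which the bond from sulfur to the saturated ring carbon breaks, to an open-chain thiocarbonyl compound with a cis middle double bond.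

How high should the climb be? The forecaster reasoned that the two methyl groups on C7 would stabilise the electron deficiency that would develop there as S4-C7 stretched, and that this would lower the barrier. The forecaster thought that the long, weak bond from sulfur to carbon would make the opening easier. The forecaster guessed a barrier from these two points.

Where on the path should the transition state sit? The forecaster reasoned that trading a sulfur-carbon sigma bond for a thiocarbonyl pi bond would leave the open form close in energy to the ring. The forecaster concluded that the transition state would be central. The forecaster pictured S4-C7 there as stretched past a normal single bond but still short of separation, and it guessed a length on that basis.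

Does the path pass more than one saddle point? The path has a single stage. Its transition state carries a single imaginary frequency of 251i cm-1.

How long is the breaking bond at that saddle point? The calculation has S4-C7 at 1.86 Å at the reactant end of the path and S4-C7 at 2.67 Å at the transition state. The forecast of 2.32 Å for S4-C7 turned out 0.35 Å too short.

What has happened to the electrons by then? Bond orders are Wiberg bond orders in the IAO basis and charges are IAO charges, at B3LYP-D3(BJ)/def2-SVP. For the sulfur atom the optimised structures show S4 with a charge of 0.15 e at the reactant end of the path and S4 with a charge of -0.10 e at the transition state. For the saturated ring carbon they show C7 with a charge of -0.01 e at the reactant end of the path and C7 with a charge of 0.13 e at the transition state.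

And the bonds of the six-atom chain? The saddle point has an S4-C7 bond order of 0.27, alongside an S4-C3 bond order of 1.50 and a C7-C2 bond order of 1.47. The remaining bonds of the chain stand at a C5-C8 bond order of 1.44, a C2-C5 bond order of 1.36 and a C8-C3 bond order of 1.36.

Where on the path does this structure stand? S4-C7 has covered 76% of the way to its product bond order. The blind forecast that the transition state would be central does not hold: this is a late transition state.

What does the step cost from end to end? The setting, unless another is named: electronic energy, ωB97M-V/def2-TZVP//B3LYP-D3(BJ)/def2-SVP, the gas phase, with a barrier measured from the minimum at the reactant end of the path. The opening comes to a reaction energy of 25.6 kcal/mol at ωB97M-V/def2-TZVP//B3LYP-D3(BJ)/def2-SVP in the gas phase, in electronic energy, between the minima at the two ends of the path. At this level and between these minima, the open form lies further above the ring in energy than the forecaster had guessed.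

How much does the medium move the climb? The barrier, counted from the reactant at its lowest located minimum, moves by 0.7 kcal/mol on the way from the gas phase into the SMD (solvation model based on density) continuum model of acetonitrile, at B3LYP-D3(BJ)/def2-SVP, in electronic energy: the two values count as about the same. The barrier, counted from the reactant at its lowest located minimum, moves by 0.5 kcal/mol on the way from the gas phase into the SMD (solvation model based on density) continuum model of toluene, at B3LYP-D3(BJ)/def2-SVP, in electronic energy: the two values count as about the same.

And how high is the climb itself? The barrier in electronic energy above the minimum at the reactant end of the path in the gas phase, always with the saddle point and the minima on both sides as optimised at B3LYP-D3(BJ)/def2-SVP, comes to 24.6 kcal/mol at B3LYP-D3(BJ)/def2-SVP, 23.2 kcal/mol at B3LYP/6-31G(d), 23.9 kcal/mol at B3LYP-D3(BJ)/6-31G(d), 30.8 kcal/mol at M06-2X/6-31G(d) and 32.8 kcal/mol at ωB97M-V/def2-TZVP. The blind forecast of 24.0 kcal/mol for the barrier in electronic energy above the minimum at the reactant end of the path at ωB97M-V/def2-TZVP//B3LYP-D3(BJ)/def2-SVP in the gas phase turned out 8.8 kcal/mol too low.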